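How close can someone get to the barrier and the transition state of this step from the drawing alone?

Start with what the forecaster could see and what it could not. It had the structures, the bonds that change, the level, the medium and the question; it had no number from the calculation. The reaction as drawn is `CC(C)c1ccc[c:8](-[c:1]2[n:7][o:6][c:3](=O)[o:9]2)c1>>CC(C)c1ccc[c:8]([N:7]=[C:1]=[O:9])c1.O=[C:3]=[O:6]`. On the left a five-membered ring runs C1, N7, O6, C3, O9 and back to C1, C3 carries a further oxygen as a carbonyl group, and the aryl carbon C8 hangs on C1. On the right C8 is bound to N7, C1 stands between N7 and O9 in the isocyanate, and C3 leaves with O6 as carbon dioxide. So C8-N7 forms, while C8-C1, N7-O6 and C3-O9 break. The step drawn here, read from left to right, is a loss of carbon dioxide from a dioxazolone to an isocyanate (the Lossen type).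

The forecaster reasoned that carbon dioxide and a stable isocyanate would give the step a strong pull toward the products. It judged the N7-O6 bond to be among the weakest in the reactant. It argued that four bonds would have to change at once and that the aryl ring would have to bridge C1 and N7. The migrating aryl group was thought to ease the climb through its pi system. The forecaster inferred a figure for the barrier from these points. The forecaster pictured C8 roughly symmetrically bridged between C1 and N7 at the transition state. It expected the bond to C1 to be stretched and the bond to N7 to be still long. It guessed a length for each of these two bonds. It also expected the nitrogen-oxygen cleavage and the loss of carbon dioxide to be incomplete at that point. The forecaster concluded that the transition state would stand in the middle of the path.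

Energies come first, and here unless something else is named, an energy here is an electronic energy at ωB97M-V/def2-TZVP on geometries from B3LYP-D3(BJ)/def2-SVP in the gas phase, and a barrier is counted from the reactant at its lowest located minimum. Between the two sides of the step, the calculation places a -37.5 kcal/mol reaction energy in electronic energy between the separate, relaxed molecules of the two sides at ωB97M-V/def2-TZVP//B3LYP-D3(BJ)/def2-SVP in the gas phase. For the top of the path the computed figure is a barrier of 45.1 kcal/mol in electronic energy above the reactant at its lowest located minimum at ωB97M-V/def2-TZVP//B3LYP-D3(BJ)/def2-SVP in the gas phase. The blind forecast of 38.0 kcal/mol for the barrier in electronic energy above the reactant at its lowest located minimum at ωB97M-V/def2-TZVP//B3LYP-D3(BJ)/def2-SVP in the gas phase was 7.1 kcal/mol too low.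

Next comes the geometry of the saddle point, starting with the bond that forms. That bond ends as C8-N7 at 1.39 Å at the product end of the path, and the saddle point has C8-N7 at 2.14 Å at the transition state. The forecast of 2.05 Å for C8-N7 was 0.09 Å too short, which counts as a hit. For the bond that C8 gives up, the path opens with C8-C1 at 1.46 Å at the reactant end of the path, and the saddle point has C8-C1 at 1.53 Å at the transition state. The forecast of 1.85 Å for C8-C1 was 0.32 Å too long. The two ring bonds start out as N7-O6 at 1.41 Å at the reactant end of the path and C3-O9 at 1.38 Å. The optimised structure shows N7-O6 at 1.95 Å at the transition state and C3-O9 at 2.06 Å.

How far has each bond come? For that question, note that the charges are IAO charges and the bond orders are of Wiberg's kind, in the IAO basis, at B3LYP-D3(BJ)/def2-SVP. C8 itself has C8-C1 with a bond order of 0.84 at the transition state and C8-N7 with a bond order of 0.18. The ring bonds that break appear as N7-O6 with a bond order of 0.34 and C3-O9 with a bond order of 0.23. The isocyanate and the carbon dioxide are taking shape in C1-O9 with a bond order of 1.48 and O6-C3 with a bond order of 1.66. One ring oxygen runs from a charge of -0.30 e on O9 at the reactant end of the path to a charge of -0.46 e on O9 at the transition state. The other runs from a charge of -0.21 e on O6 at the reactant end of the path to a charge of -0.31 e on O6 at the transition state.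

In the bonds at C8, C8-N7 stands at 16% of its change in bond order, and C8-C1 stands at 21% of its change in bond order. In the ring, N7-O6 stands at 66% of its change in bond order, and C3-O9 stands at 76% of its change in bond order. The four forming and breaking bonds have made 45% of their change in bond order on average, with a synchronicity of 0.61 at the transition state. Along the path the bonds change in one stage. The blind forecast that the transition state would be central holds: the transition state is central.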